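The bonds to be made and broken are read from the drawn reaction `C[C:1]#[N+:9][CH2-:4].COc1cccc([C:8]#[C:3]C)c1>>COc1cccc([C:8]2=[C:3](C)[C:1](C)=[N:9][CH2:4]2)c1`: C1-C3 and C4-C8 form.

The step drawn here, read from left to right, is a 1,3-dipolar cycloaddition of a nitrile ylide to an alkyne.

Neither new bond comes at the cost of a bond lost outright: every atom of the two reactants stays attached to its drawn neighbours, and the other drawn changes are changes of bond multiplicity. The left side holds two separate molecules. In the ylide, C1 carries a methyl group and is triple-bonded to N9, which bears the formal positive charge. N9 is singly bonded to C4, a methylene end that bears the formal negative charge. In the alkyne, C3 and C8 are joined by a triple bond and neither carries a hydrogen: C3 bears a methyl group, and C8 bears a benzene ring whose methoxy group stands meta to C8. The right side holds one neutral molecule, built on a five-membered ring of four carbons and one nitrogen, running C1, C3, C8, C4, N9 and back to C1. C3-C8, a triple bond on the left, is a double bond on the right. The carbon-nitrogen triple bond of the ylide appears in the ring as a carbon-nitrogen double bond, which places a ring imine unit at C1 and N9. C4 is the one ring atom with hydrogens, and it stands between N9 and C8. The two methyl groups sit on the adjacent ring atoms C1 and C3, and the methoxyphenyl group sits on C8, next to the methylene carbon.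

The energies are electronic, in the gas phase; reaction energies are differences between the separate, relaxed molecules of the two sides; one set of geometries, optimised at B3LYP-D3(BJ)/def2-SVP, serves both levels. This step's reaction energy is -90.9 kcal/mol at B3LYP-D3(BJ)/def2-SVP and -85.8 kcal/mol at B3LYP-D3(BJ)/def2-TZVP: a shift of +5.1 kcal/mol. Within the class, over 296 counted steps, the shift has its median at +5.6 kcal/mol; +5.1 kcal/mol to +6.4 kcal/mol holds eight of ten; this step is among those counted and lies at the lower end of that span. For a further step of this class, add 5.6 kcal/mol to the value at B3LYP-D3(BJ)/def2-SVP, and the result estimates its reaction energy at B3LYP-D3(BJ)/def2-TZVP, usually to within 0.8 kcal/mol, that span's farthest reach from its median; the margin tells how well the one level can stand in for the other in this class, not how accurate either is. This step by the rule: -90.9 kcal/mol plus 5.6 kcal/mol comes to -85.3 kcal/mol; the value computed at B3LYP-D3(BJ)/def2-TZVP is -85.8 kcal/mol, a gap of 0.5 kcal/mol, inside the margin.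

How often such an estimate holds was counted on some computed cases of the class; for further cases it may hold less often.

B3LYP-D3(BJ)/def2-TZVP puts this step's reaction energy too high: on the same geometries ωB97M-V/def2-TZVP gives -95.3 kcal/mol.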